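Start with what is drawn. The first reactant, `C=CC[N+:7](=[CH2:6])[O-:1]`, carries a positively charged nitrogen N7 that is double-bonded to an unsubstituted methylene carbon, C6, and single-bonded to a negatively charged oxygen, O1. The third group on N7 is an allyl chain, whose own double bond takes no part in the bond changes. The second reactant, `C/[CH:4]=[CH:9]/C(F)(F)F`, is an alkene with a methyl group on C4 and a trifluoromethyl group on C9, placed trans to each other. The product, `C=CC[N:7]1[CH2:6][C@H:9](C(F)(F)F)[C@@H:4](C)[O:1]1`, is a saturated ring of five atoms in which O1 is joined to the methyl-bearing carbon and C6 to the carbon that bears the trifluoromethyl group.

Two bonds form: C6-C9 is a new bond, and O1-C4 is a new bond as well. In the drawing, C6-N7 drops to a single bond and C9-C4 drops to a single bond. The reacting atoms form a ring of five atoms at the transition state, and the approach followed in the calculation is the exo one. Endo and exo go by the alkene's methyl group here, and not by its trifluoromethyl group.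

Three questions are open. How high is the climb? Where on the path does the transition state lie? And how far has each of the two new bonds come when the top is reached?

Two conventions are needed for the walk along the path. For the energies, unless something else is named, an energy here is an electronic energy at B3LYP-D3(BJ)/def2-SVP in the gas phase, and a barrier is counted from the complex of the two partners. For the bonds, by bond order is meant the Wiberg bond order in the IAO basis, by charge the IAO charge.

The thing to look at near the reactant end is the pair of gaps between the two molecules, carbon to carbon and oxygen to carbon. In the calculation, at 25% of the stretch of the path in which the bonds change the electronic energy at B3LYP-D3(BJ)/def2-SVP in the gas phase is 7.7 kcal/mol above the complex of the two partners, with C6-C9 at 2.52 Å (bond order 0.12), O1-C4 at 2.32 Å (0.15).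

Next, keep an eye on the same two distances and on their bond orders at the top of the profile. Where is that top? The computed path says that the transition state comes at 51% of the stretch of the path in which the bonds change. Going by the optimised structures, at 51% of the stretch of the path in which the bonds change the electronic energy at B3LYP-D3(BJ)/def2-SVP in the gas phase is 11.8 kcal/mol above the complex of the two partners, with C6-C9 at 2.19 Å (bond order 0.37), O1-C4 at 2.07 Å (0.37).

Which of the two new bonds has come further there? As for the pair, at the transition state, O1-C4 and C6-C9 are about equally far along. Is there any resting place on the way? On that point, the path has a single stage.

What remains is the height of the climb. The path's own level gives a barrier of 11.8 kcal/mol in electronic energy above the complex of the two partners at B3LYP-D3(BJ)/def2-SVP in the gas phase. On the same geometries, the second method returns a barrier of 14.6 kcal/mol in electronic energy above the complex of the two partners at ωB97M-V/def2-TZVP//B3LYP-D3(BJ)/def2-SVP in the gas phase.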